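Start with what sits on and next to the atoms that change in the drawing: `COc1ccc([C:9]2=[CH:2][C@H:8](C)[O:4][C:7](=O)[CH2:5]2)cc1>>COc1ccc([C:9](/[CH:2]=[CH:8]\C)=[CH2:5])cc1.O=[C:7]=[O:4]`. The step drawn here, read from left to right, is a retro-hetero-Diels-Alder loss of carbon dioxide from a 3,6-dihydro-2-pyranone to a diene.

The reactant `COc1ccc([C:9]2=[CH:2][C@H:8](C)[O:4][C:7](=O)[CH2:5]2)cc1` is a six-membered ring of five carbons and one oxygen, closed through an ester group. C9 bears a para-methoxyphenyl group and is double-bonded to C2, which carries one hydrogen. C8, the next ring atom, bears a methyl group and one hydrogen, and it is the one stereocentre of the molecule as drawn. O4 joins C8 to the ester carbon C7, which also holds the carbonyl oxygen outside the ring. C5 is a methylene group, and it links C7 to C9.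

Two ring bonds break in this step: C5-C7 and C8-O4. They stand on either side of the O4-C7 link, so C7 and its two oxygens leave the ring as one unit, the carbon dioxide `O=[C:7]=[O:4]`, in which O4-C7 rises to a double bond. The four carbons left behind, C5, C9, C2 and C8, form an open chain, and no hydrogen changes its carbon on the way. In that chain C5-C9 rises to a double bond, C2-C8 rises to a double bond, and C9-C2 drops to a single bond. The diene `[CH2:5]=[C:9](/[CH:2]=[CH:8]\C)c1ccc(OC)cc1` thus has a new terminal methylene at C5, with the aryl group still on C9, and a new double bond at C8, which now carries its methyl group cis to C9 as drawn and is no longer a stereocentre.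

Electronic energies in the gas phase, barriers from the reactant at its lowest located minimum; both levels on geometries from B3LYP-D3(BJ)/def2-SVP. This step's barrier reads 40.9 kcal/mol at B3LYP-D3(BJ)/def2-SVP and 37.6 kcal/mol at B3LYP-D3(BJ)/def2-TZVP, a move by -3.3 kcal/mol. Among the 476 steps of its class computed alike the median move is -2.9 kcal/mol; between -3.5 kcal/mol and -2.3 kcal/mol lie eight of ten: this step lies inside that span. A next step of this class computed alike: its barrier at B3LYP-D3(BJ)/def2-SVP plus the class's median, give or take 0.6 kcal/mol, is what to expect at B3LYP-D3(BJ)/def2-TZVP: it held in eight of ten or more of these steps. On this step itself 40.9 kcal/mol with the median added gives 38.0 kcal/mol, 0.4 kcal/mol from the 37.6 kcal/mol at B3LYP-D3(BJ)/def2-TZVP: within that allowance. On the same geometries the more reliable ωB97M-V/def2-TZVP gives this step a barrier of 47.7 kcal/mol.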